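`C[C:3](=O)[O:4]/[CH:5]=[CH:9]\[C:6](c1ccncc1)=[O:7]`

You have one bond to make, O7-C3, in the reaction as drawn: `C[C:3](=O)[O:4]/[CH:5]=[CH:9]\[C:6](c1ccncc1)=[O:7]>>C[C:3](=O)[O:7]/[C:6](c1ccncc1)=[CH:9]\[CH:5]=[O:4]`. The one bond to break is O4-C3. The step drawn here, read from left to right, is a 1,5-shift of an acyl group between the two oxygens of an enol ester of a 1,3-dicarbonyl compound.

What is the starting molecule? Read `C[C:3](=O)[O:4]/[CH:5]=[CH:9]\[C:6](=[O:7])c1ccncc1` from its left end. A methyl group sits on C3, and C3 also carries a doubly bonded oxygen and a single bond to O4, which makes this an acetyl group on oxygen. O4 is bonded to C5, which bears one hydrogen and a double bond to C9. C9 bears one hydrogen and a single bond to C6. As drawn, O4 and C6 stand on the same side of the C9-C5 double bond.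

And what sits at C6? It has a double bond to O7 and a pyridine ring, attached through the ring carbon opposite the ring nitrogen.

Now, which bonds change? O7-C3 forms and O4-C3 breaks, so the acetyl group changes oxygen. Four bonds of the chain between the two oxygens change their order: O7-C6 drops to a single bond, C6-C9 rises to a double bond, C9-C5 drops to a single bond, and C5-O4 rises to a double bond. The methyl group, the oxygen doubly bonded to C3 and the pyridine ring keep their bonds as drawn.

What is new in `C[C:3](=O)[O:7]/[C:6](=[CH:9]\[CH:5]=[O:4])c1ccncc1`? O7 now carries the acetyl group, and C5 ends the chain as an aldehyde carbon with O4 as its doubly bonded oxygen. As drawn, O7 and C5 stand on the same side of the C6-C9 double bond.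

Both barriers count from the reactant at its lowest located minimum, at B3LYP-D3(BJ)/def2-SVP in the gas phase, with geometries and harmonic frequencies of that level; in this class one molecule passes through the saddle point. Added here is the change in zero-point energy, the energy that a molecule's vibrations keep even at absolute zero. This reaction's barrier: 13.5 kcal/mol in electronic energy, 12.9 kcal/mol with zero-point energy; the correction is -0.6 kcal/mol. 213 reactions of the class are counted: their median correction is -0.5 kcal/mol, and four of five run from -0.9 kcal/mol to -0.3 kcal/mol. For a further reaction of the class: its electronic barrier less 0.5 kcal/mol, margin 0.4 kcal/mol: enough in at least four of five counted reactions. 13.5 kcal/mol less 0.5 kcal/mol leaves 13.0 kcal/mol; computed: 12.9 kcal/mol; the gap, 0.1 kcal/mol, lies inside the margin.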